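What sits on and next to the reacting atoms can be read off the drawing: `c1ccc([C:9]2=[CH:7][C@@H:1]3CC[C@H:5]2[C:6]3=[O:2])cc1>>[O+:2]#[C-:6].c1ccc([C:9]2=[CH:5]CC[CH:1]=[CH:7]2)cc1`.

As drawn, from left to right, this step is a cheletropic loss of carbon monoxide from a cyclic ketone to a diene.

What is the starting molecule? It is a bicyclic ketone, `[O:2]=[C:6]1[C@@H:5]2CC[C@H:1]1[CH:7]=[C:9]2c1ccccc1`. Its carbonyl carbon C6 bears O2 and is bonded to C1 and to C5. C1 and C5 each bear one hydrogen. Besides C6, two bridges link them: a chain of two methylene groups, and the double bond C7-C9, with C7 bonded to C1 and C9 bonded to C5. C7 bears one hydrogen, and C9 bears a phenyl group.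

What stands on the product side? There are two molecules. One is carbon monoxide, `[C-:6]#[O+:2]`, drawn with a triple bond between C6 and O2, a negative formal charge on C6 and a positive one on O2. The other is the diene `C1=CC(c2ccccc2)=CCC1`, a six-membered ring with two carbon-carbon double bonds.

Which bonds change? C1-C6 breaks, and C5-C6 breaks. C1-C7 rises to a double bond, and so does C9-C5, while C7-C9 drops to a single bond. In the diene, C1 and C5 are the two ends, C7 and C9 are the inner carbons, and the phenyl group stands on the inner carbon C9.

Each reaction energy is taken between the separate, relaxed molecules of the two sides; one set of geometries, optimised at B3LYP-D3(BJ)/def2-SVP, serves both levels; the energies are electronic, in the gas phase.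

For this step the calculation gives a reaction energy of 12.1 kcal/mol at B3LYP-D3(BJ)/def2-SVP and of 6.2 kcal/mol at B3LYP-D3(BJ)/def2-TZVP, a shift of -5.9 kcal/mol.

Within the class, over 454 counted steps, shifts run from -6.9 kcal/mol to -5.6 kcal/mol in eight cases of ten, with a median of -6.3 kcal/mol; this step is among those counted and lies inside that span.

As to a further step of the class, take 6.3 kcal/mol off the value at B3LYP-D3(BJ)/def2-SVP, and the result estimates its reaction energy at B3LYP-D3(BJ)/def2-TZVP, with a margin of 0.7 kcal/mol (how far the span above reaches from its median); the margin is on the shift between the two levels alone, not on how accurate either level is.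

On this step: 12.1 kcal/mol less 6.3 kcal/mol gives 5.8 kcal/mol; the value computed at B3LYP-D3(BJ)/def2-TZVP is 6.2 kcal/mol, a gap of 0.4 kcal/mol, inside the margin.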